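Bonds to make and break, by atom label, from the drawing: `C[C:8](=[CH2:5])[C:6](C(=O)C(F)(F)F)=[N+:9]=[N-:7]>>C[C:8]1=[C:6](C(=O)C(F)(F)F)[N:9]=[N:7][CH2:5]1`. As drawn, from left to right, this step is a 1,5-electrocyclisation of a vinyldiazo compound to a 3H-pyrazole. C5-N7 is the new bond, and it closes a five-membered ring of C5, C8, C6, N9 and N7. No pair of atoms loses its bond outright. C5-C8 and C6-N9 each drop to a single bond, and C8-C6 rises to a double bond. In the reactant, the two atoms that join are the two ends of an open chain, four bonds apart along C5, C8, C6, N9 and N7. C5 is a methylene end with two hydrogens and no other substituent. N7 is the terminal diazo nitrogen, bonded only to N9, and it has the formal minus charge, while N9 has the formal plus charge. C8 carries a methyl group. C6 is the diazo carbon, and the carbonyl carbon of a trifluoroacetyl group is bonded directly to it. The product carries no formal charges, and C5 is a ring methylene with N7 and C8 as its neighbours. Every structure stays as optimised in the gas phase; a solvent model changes the energy alone; every barrier is taken from the reactant at its lowest located minimum; barriers are told in electronic energy, at B3LYP-D3(BJ)/def2-SVP. This step's barrier is 24.9 kcal/mol in a conductor-like polarizable continuum model of acetonitrile and 24.3 kcal/mol in the SMD (solvation model based on density) continuum model of acetonitrile: the change of model shifts the barrier by -0.6 kcal/mol. Across the 97 steps counted in this class, the same change of model shifts the barrier by -0.6 kcal/mol in the median, and by -0.7 kcal/mol to -0.3 kcal/mol in eight of ten; this step belongs to those counted and lies within that span. As for a further step of this class, to get the barrier in the SMD model of acetonitrile, take 0.6 kcal/mol off the one in the conductor-like model of acetonitrile; the margin on that is 0.3 kcal/mol, the farthest that the span runs from its median; no error of a continuum model is in that margin, only the spread of the shift. Put to this step, the rule gives 24.9 kcal/mol less 0.6 kcal/mol, or 24.3 kcal/mol: to the tenth the barrier computed in the SMD model of acetonitrile; had nothing been taken off, 0.6 kcal/mol would lie between the two.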